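How high is the barrier when an amide carbonyl swings about its bond to nitrogen, and how far apart do the barriers of two such amides lie? The drawings come first: take case A, `c1(ccc(/C=[C:5](\[CH3:4])[C:1]([N:7]2[C@H:3](C(=O)O)CC[CH2:2]2)=[O:6])cc1O)O[C@H]1[C@@H](O)[C@H](O)[C@H](O1)[C@@H](O)C`, and then case B, `C(N[C@H:12]([CH2:9]CN)[C:11]([N:10]1[CH2:14]CNC[CH2:13]1)=[O:8])(=O)c1occc1`. The source of both energies and geometries is the neural network potential OrbMol v2. In both, a carbonyl carbon holds an oxygen and a ring nitrogen, and that nitrogen bonds to two ring carbons. Each shows a rotation about the bond from carbon to nitrogen in a tertiary amide. The surroundings of the axis differ. In case A, N7 sits in a five-membered ring, where C3 carries a carboxylic acid group and C2 carries hydrogens alone; C1 bonds to C5, an alkene carbon bearing the methyl group C4. In case B, N10 sits in a six-membered ring with a second nitrogen opposite it, C13 and C14 both carry hydrogens alone, and C11 bonds to C12, a saturated carbon bearing an amide nitrogen and the chain through C9. OrbMol v2 was trained to match ωB97M-V in def2-TZVPD. The account turns now to energy. The zero is the first minimum, in gas-phase electronic energy. The calculation yields a climb of 12.1 kcal/mol to the saddle point for case A and a climb of 17.4 kcal/mol to the saddle point for case B. Each barrier comes from one starting conformer only. The first account belongs to N7 and its ring. End minus start of case A comes to 0.3 kcal/mol, and the two count as level. C2 and C3 of case A trade places: C2 is on the side of O6 in the first minimum, C3 in the second minimum. The torsion O6-C1-N7-C2 of case A moves from about 0° through 61° in the transition state to about 170°. The torsion angle O6-C1-N7-C3 of case A reads -65° in the transition state, against about -160° in the first minimum and about -5° in the second minimum. At the transition state both groups on N7 of case A lean toward O6, one on each face of the carbonyl plane. C1-N7 of case A reads 1.44 Å in the transition structure, against 1.36 Å in the first minimum and 1.36 Å in the second minimum. In the first minimum the total of the bond angles around N7 of case A is 358°, at the saddle point about 335°, in the second minimum 360°. A turn about C5-C1 of case A comes with the motion. The twist about C5-C1 (zero when flat) of case A is about 65° in the first minimum, about 0° in the transition state and about 55° in the second minimum. C1-C5 of case A reads 1.48 Å at the saddle, against 1.50 Å in the first minimum and 1.50 Å in the second minimum. Attention now passes to N10 and its ring. The end of case B lies 3.5 kcal/mol above the start. That end faces a barrier of 13.9 kcal/mol for the way back of case B. In the first minimum C14 of case B stands on the side of O8, and in the second minimum C13 does. In the first minimum the torsion O8-C11-N10-C13 of case B is about -165°, at the saddle point 63°, in the second minimum about 0°. The torsion angle O8-C11-N10-C14 of case B goes from about -5° in the first minimum to -65° in the transition structure and to about -160° in the second minimum. At the transition state both groups on N10 of case B lean toward O8, one on each face of the carbonyl plane. C11-N10 of case B reads 1.44 Å at the saddle, against 1.36 Å in the first minimum and 1.36 Å in the second minimum. The total of the bond angles around N10 of case B is 358° in the first minimum, about 335° at the saddle and 357° in the second minimum. The group joined through C12-C11 of case B turns as well. At the transition state the torsion angle C9-C12-C11-O8 of case B comes to 91°; it is about -25° in the first minimum and about 100° in the second minimum. C11-C12 of case B moves from 1.53 Å through 1.52 Å at the transition state to 1.53 Å. Each molecule has a single computed saddle point here, and more may exist. The outer groups run to a hydroxylated aromatic ring and an oxygen-bearing five-membered ring in case A, and to a furan ring and a terminal amino group in case B. These molecules differ in more than the groups beside the axis. Set against each other, the axes carry a five-membered ring with an alkene neighbour and a six-membered ring with a saturated neighbour. The barrier of case B is 5.3 kcal/mol higher than that of case A.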